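Student: In `C[C:2](=O)[NH:5][C@@H:6](C)[O:4]O>>[H]/[N:5]=[CH:6]\C.C[C:2](=O)[O:4]O`, what does the transition state look like, and how high does it sit?

Let me answer by way of a forecast that somebody made from the drawn structures alone, and then set the calculation beside it, item by item.

On seeing the structures, the forecaster thought of an acetyl group passing from nitrogen to oxygen inside a small ring of reacting atoms. The forecaster reasoned that such a tight array should give poor orbital overlap, and it reasoned that the barrier should therefore be high. Against that, the forecaster argued that a peroxide oxygen should attack a carbonyl carbon readily. It thought further that the lone pair on the nitrogen would push into the departing oxygen and would weaken the carbon-oxygen bond at the carbon that bears the methyl group. These softening features, the forecaster judged, should bring the barrier down from what the ring alone would demand. For the geometry, the forecaster expected both breaking bonds to be clearly stretched at the saddle point, with the bond from carbon to the peroxide oxygen expected to be stretched further than the amide bond. As to where on the way the saddle point would lie, the forecaster expected a central transition state.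

Now to the structures themselves. The reactant `C[C:2](=O)[NH:5][C@@H:6](C)[O:4]O` carries an acetyl group on N5, and N5 is bonded to C6, which also carries a methyl group and the hydroperoxide oxygen O4. The products are the imine `[H]/[N:5]=[CH:6]\C` and the peracid `C[C:2](=O)[O:4]O`. To get from one side to the other, C2-O4 forms, N5-C2 breaks and C6-O4 breaks. The atoms C2, N5, C6 and O4 are the ones involved, and at the transition state they form a ring of four atoms. On the course of the path, the path runs in one stage.

Take the amide bond to begin with. The optimised structures have N5-C2 at 1.36 Å at the reactant end of the path and N5-C2 at 1.52 Å at the transition state. Here the forecast of 1.80 Å for N5-C2 is 0.28 Å longer than the calculated value.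

Next comes the bond from C6 to the peroxide oxygen. In the calculation it appears as C6-O4 at 1.41 Å at the reactant end of the path and C6-O4 at 2.24 Å at the transition state. On that distance, the forecast of 2.00 Å for C6-O4 is 0.24 Å shorter than the calculated value. The new bond is found with C2-O4 at 1.85 Å, against C2-O4 at 1.35 Å at the product end of the path.

Lengths tell only part of it, and bond orders say how far each bond has come. A word on terms: by bond order is meant the Wiberg bond order in the IAO basis, by charge the IAO charge, at B3LYP-D3(BJ)/def2-SVP. Counted that way, C6-O4 has made 73% of its change in bond order at the transition state, while N5-C2 has made 35% of its change in bond order. For the forming bond, C2-O4 has made 40% of its change in bond order. The fourth bond of the ring shows a bond order of 1.52 for C6-N5. Over the set, the three forming and breaking bonds have made 49% of their change in bond order on average. The blind forecast that the transition state would be central holds: the saddle point is central.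

That leaves your second question, the height. One convention before the number: what follows is electronic energy at ωB97M-V/def2-TZVP on geometries from B3LYP-D3(BJ)/def2-SVP in the gas phase wherever nothing else is named, with each barrier counted from the minimum at the reactant end of the path. The computed products lie at a reaction energy in electronic energy between the minima at the two ends of the path at ωB97M-V/def2-TZVP//B3LYP-D3(BJ)/def2-SVP in the gas phase that comes to 15.8 kcal/mol. The climb to the four-membered saddle point comes out as a barrier of 57.3 kcal/mol in electronic energy above the minimum at the reactant end of the path at ωB97M-V/def2-TZVP//B3LYP-D3(BJ)/def2-SVP in the gas phase. Set against this number, the blind forecast of 43.0 kcal/mol for the barrier in electronic energy above the minimum at the reactant end of the path at ωB97M-V/def2-TZVP//B3LYP-D3(BJ)/def2-SVP in the gas phase lies 14.3 kcal/mol under the calculated value.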